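`O=[C:5]([N:1]=[N+:8]=[N-:6])[CH:3]1CC1`

A: Two bonds have to break, C3-C5 and N1-N8, and one has to form, C3-N1. C5-N1 rises to a double bond, and N8-N6 ends as the triple bond of `N#N`.

B: Where do those atoms sit in `O=[C:5]([N:1]=[N+:8]=[N-:6])[CH:3]1CC1`?

A: C3 is the ring carbon that bears the carbonyl carbon C5, and C5 carries the nitrogen chain N1, N8, N6. The ring has three carbons, and the product `O=C=NC1CC1` still contains that ring.

B: So in the product C3 stands on N1, and C5 stays on N1 with its oxygen. What is open, then? Where on the path does the transition state lie, and how high is it? Do the three bonds change together or one after the other?

A: Let me fix the terms for walking the path. Unless something else is named, an energy here is an electronic energy at B3LYP-D3(BJ)/def2-SVP in the gas phase, and a barrier is counted from the minimum at the reactant end of the path. By bond order is meant the Wiberg bond order in the IAO basis.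

B: Agreed. What do we look at near the reactant end?

A: The gap between C3 and N1, and the two bonds that have to break. 2% into the stretch of the path in which the bonds change, the electronic energy at B3LYP-D3(BJ)/def2-SVP in the gas phase stands at 17.3 kcal/mol above the minimum at the reactant end of the path; C3-N1 is 2.38 Å long (bond order 0.02), C3-C5 is 1.52 Å long (0.95), N1-N8 is 1.38 Å long (1.27).

B: Now the top of the climb. Where does it stand?

A: The transition state lies at 25% of the stretch of the path in which the bonds change, and judged by how far the bond changes have come, the transition state is early.

B: How high is it?

A: The calculation finds a 40.7 kcal/mol barrier in electronic energy above the minimum at the reactant end of the path at B3LYP-D3(BJ)/def2-SVP in the gas phase. Beside it stands a 31.8 kcal/mol barrier in electronic energy above the minimum at the reactant end of the path at ωB97M-V/def2-TZVP//B3LYP-D3(BJ)/def2-SVP in the gas phase.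

B: Take the saddle point itself. Which bond has come furthest there?

A: Compare the nitrogen-nitrogen bond that breaks with each of the two bonds at C3. At the transition state, C3-N1 is less advanced than N1-N8, and N1-N8 is further along than C3-C5 at the transition state.

B: And over the whole path, which bond moves first?

A: Along the path N1-N8 changes before C3-N1, and along the path C3-C5 lags behind N1-N8.

B: What about the two bonds at C3, the one that forms and the one that breaks?

A: Along the path C3-C5 and C3-N1 change together. The midpoints of the three changes give the sequence in figures: N1-N8 is half changed at 18% of the stretch of the path in which the bonds change; C3-N1 is half changed at 49% of that stretch; C3-C5 is half changed at 48% of that stretch.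

B: Then go to the product end. What is there to look at?

A: The same three bonds, with the carbon ring now on nitrogen. 97% into the stretch of the path in which the bonds change, the electronic energy at B3LYP-D3(BJ)/def2-SVP in the gas phase stands at 24.8 kcal/mol below the minimum at the reactant end of the path; C3-N1 is 1.48 Å long (bond order 0.91), C3-C5 is 2.10 Å long (0.06), N1-N8 is 2.67 Å long (0.01).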